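As drawn, an ortho-chlorophenyl ring sits on one reacting carbon, while a trifluoromethyl group and a methyl ester sit on the two reacting carbons of the other molecule: `Clc1ccccc1[C:2]#[N+:1][O-:3].COC(=O)[C:8]#[C:7]C(F)(F)F>>COC(=O)[c:8]1[o:3][n:1][c:2](-c2ccccc2Cl)[c:7]1C(F)(F)F`. As drawn, from left to right, this step is a 1,3-dipolar cycloaddition of a nitrile oxide to an alkyne.

The nitrile oxide `[O-:3][N+:1]#[C:2]c1ccccc1Cl` is built on the chain C2, N1, O3. C2 is triple-bonded to N1, N1 carries a formal positive charge, and O3, bonded to N1 alone, carries a formal negative charge. The one further substituent on C2 is the aryl ring, and its chlorine stands on the ring carbon next to the point of attachment. The alkyne `COC(=O)[C:8]#[C:7]C(F)(F)F` has no hydrogen on either end of its triple bond C7-C8. C7 bears the trifluoromethyl group, and C8 bears the methyl ester, joined through its carbonyl carbon. The two ends of the alkyne carry different groups, so two pairings of the ends are possible on the drawn structures; the reaction as drawn pairs C2 with C7 and O3 with C8.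

Two bonds form, C2-C7 and O3-C8. C2-N1 drops from a triple to a double bond, and C7-C8 likewise drops from a triple to a double bond. At the saddle point the reacting atoms form a ring of five atoms. The drawn product holds a new isoxazole ring, in which C8 bears O3 and the ester group, C7 bears C2 and the trifluoromethyl group, and the formal charges on N1 and O3 are gone. No bond within the aryl ring, the ester group or the trifluoromethyl group changes.

The geometries come from B3LYP-D3(BJ)/def2-SVP; the barriers, electronic energies in the gas phase, count from the separated molecules. 4.9 kcal/mol at B3LYP-D3(BJ)/def2-SVP, 9.0 kcal/mol at ωB97M-V/def2-TZVP: this step's barrier moves by +4.1 kcal/mol between the two. For that change the class's median is +4.4 kcal/mol over 111 steps computed alike; eight of ten lie between +3.4 kcal/mol and +6.1 kcal/mol; this step lies inside that span. In eight of ten or more of these steps the class's median, added to the barrier at B3LYP-D3(BJ)/def2-SVP, gave the barrier at ωB97M-V/def2-TZVP to within 1.7 kcal/mol: on a next step of the class computed alike allow for that much. On this step itself 4.9 kcal/mol with the median added gives 9.3 kcal/mol, 0.3 kcal/mol from the 9.0 kcal/mol at ωB97M-V/def2-TZVP: within that allowance; taken as it is, the barrier at B3LYP-D3(BJ)/def2-SVP misses that at ωB97M-V/def2-TZVP by 4.1 kcal/mol; this step is itself among the 111 steps counted.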